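What is there before anything changes? The starting molecule is `C=C1CNC1=O`, with labels `C=[C:1]1[C:9](=[O:7])[NH:6][CH2:4]1`. It is a ring of four atoms. Read round the ring, the atoms are C1, C9, N6 and C4, each bonded to its two neighbours. C1 carries an exocyclic methylene group by a double bond, C9 carries the oxygen O7 by a double bond, N6 bears a hydrogen, and C4 is a methylene group.

One atom, one label, from the first structure to the last: that is our bookkeeping. Among like atoms of a molecule the calculations do not say which one carries a label on. From the first structure to the last, by the labels: C4-C9 and C1-O7 are there at the end and were not at the start; C9-C1 and C4-N6 were there at the start and are not at the end.

That is a bare balance of bonds, and a sceptic wants to see what stands behind it. Which molecules stand between the two ends? How high is each saddle point? How much of each changing bond is left, or made, at each saddle point?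

The first step comes first, and the thing to know is which bonds of the ring are cut. In step 1 C9-C1 and C4-N6 break. These two bonds lie opposite each other in the ring, so cutting both divides the ring into two molecules. The product side is `C=C=C` and `N=C=O`, with labels `C=[C:1]=[CH2:4]` and `[O:7]=[C:9]=[NH:6]`. In the one, C1 sits in the middle of three carbons, double-bonded to C4 on one hand and to the former exocyclic methylene carbon on the other hand. In its partner, C9 sits between O7 and N6, double-bonded to each, and N6 bears a hydrogen. As drawn, C4-C1 rises to a double bond and N6-C9 rises to a double bond. No ring is left.

A drawing tells which bonds are gone. What does the cutting cost? An energy needs its kind and its origin stated beside it.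

All energies here are electronic energies, without zero-point or thermal corrections, at B3LYP-D3/TZVP in the gas phase; a barrier counts from the side before its step, each molecule optimised on its own. Energies: the RGD1 data set's own, at B3LYP-D3/TZVP; bond orders and charges: ours, at B3LYP-D3(BJ)/def2-SVP on its geometries; the set tied each saddle point to its reaction by a trained classifier and reports no path followed from any of them at a DFT level.

For the ring cleavage the computed result is a barrier of 57.0 kcal/mol for step 1. And where does the product side stand? The two molecules come with a reaction energy of 13.1 kcal/mol for step 1.

What does the saddle point itself look like? The reacting atoms form a ring of four atoms there. On the words used next: the charges are IAO charges and the bond orders are of Wiberg's kind, in the IAO basis, at B3LYP-D3(BJ)/def2-SVP on the data set's geometries. The optimised geometry has 1.86 Å for C9-C1 and 2.30 Å for C4-N6 at the saddle point of step 1. What is left of the breaking bonds is a C9-C1 bond order of 0.46 and a C4-N6 bond order of 0.20. The other two sides of that ring show a C4-C1 bond order of 1.41 and an N6-C9 bond order of 1.60.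

The second step takes `C=[C:1]=[CH2:4]` and `[NH:6]=[C:9]=[O:7]` as its reactant side. What has to be known now is which atoms of the two molecules meet. In step 2 C4-C9 and C1-O7 form. The product is `[H]/N=C1/CC(=C)O1`, with labels `[H]/[N:6]=[C:9]1\[O:7][C:1](=C)[CH2:4]1`. A ring has closed, and it has four atoms. Read round it, the atoms are C9, O7, C1 and C4. The ring holds the oxygen O7; N6 stands outside it, double-bonded to C9 and bearing a hydrogen. C1 has an exocyclic methylene group on a double bond, and C4 is a methylene group in the ring. As drawn, C4-C1 drops to a single bond and C9-O7 drops to a single bond.

How high is the barrier here? The closing of the ring comes with a barrier of 53.9 kcal/mol for step 2. Between its two sides the calculation finds a reaction energy of -1.6 kcal/mol for step 2. For the way back there is a reverse barrier of 55.4 kcal/mol for step 2.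

At this saddle point too the reacting atoms form a ring of four atoms. How close have the partners come? The geometry shows 1.76 Å for C4-C9 and 2.20 Å for C1-O7 at the saddle point of step 2. The forming bonds carry a C4-C9 bond order of 0.58 and a C1-O7 bond order of 0.19. The other two sides of that ring show a C4-C1 bond order of 1.29 and a C9-O7 bond order of 1.42.

Both steps are told; now the chain as a whole.

Each step is an entry of its own in the data set; we have joined them: one entry's product side is the next entry's reactant side, and its energies in the two entries agree within 0.05 kcal/mol. Whether a molecule would take this road, the numbers do not say.

Laid end to end, the calculations have the saddle point of step 1 lying 57.0 kcal/mol above the starting molecule. On the two ways of measuring: the largest barrier is step 1's, 57.0 kcal/mol; the largest rise, 67.0 kcal/mol, runs from the starting molecule to step 2's saddle point: judged by electronic energy, no step of this chain is called the slowest. Stated for itself: the largest rise of this chain, 67.0 kcal/mol, runs from the starting molecule to the saddle point of step 2. On the top of the chain: no point of this chain lies higher than the saddle point of step 2, 67.0 kcal/mol above the starting molecule. The bookkeeping behind that height: the products of step 1 lie 13.1 kcal/mol above the starting molecule; step 2's barrier is 53.9 kcal/mol; so its saddle point lies 67.0 kcal/mol above the starting molecule. On the closing structure: the end of this chain lies 11.5 kcal/mol above the starting molecule. And what of the two molecules in the middle, looking in both directions? From the products of step 1 the way back is lower than the way on: 43.9 kcal/mol back over step 1's saddle point, 53.9 kcal/mol on over step 2's.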